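Let us put the step on the board: `CO[c:2]1o[cH:5][cH:8][cH:7]1.c1coc(C[CH:9]=[O:6])n1>>CO[C@:2]12O[C@H:5]([CH:8]=[CH:7]1)[C@H:9](Cc1ncco1)[O:6]2`.

On the left we have a five-membered ring of four carbons and one oxygen. C2 carries the methoxy group and is bonded to the ring oxygen. C5, the other carbon bonded to that oxygen, carries only a hydrogen. C7 and C8 complete the ring, with C7 joined to C2 and C8 joined to C5. The partner is an aldehyde: C9 holds O6 by a double bond, and it also carries one hydrogen and a methylene group. That methylene group links it to a second five-membered ring, which contains one oxygen and one nitrogen.

Now we read across the arrow. C5-C9 is a new bond and C2-O6 is a new bond. C9-O6 drops to a single bond, C5-C8 and C7-C2 each drop to a single bond, and C8-C7 rises to a double bond.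

The step drawn here, read from left to right, is a hetero-Diels-Alder reaction of a diene with a heterodienophile.

We optimise the saddle point and the minima on both sides at B3LYP-D3(BJ)/def2-SVP in the gas phase, and every other level is a single point on those structures. At the saddle point the reacting atoms form a ring of six atoms, and the shape is endo. How high is the barrier at the level of the geometry? What do the other two levels give on the same structures? And where does the product lie against the separated reactants at each of them?

Here the level is B3LYP-D3(BJ)/def2-SVP in the gas phase, energies are told in electronic energy and a barrier is measured from the separated molecules, save where something else is named. For our step the calculation gives an 8.4 kcal/mol barrier at B3LYP-D3(BJ)/def2-SVP in the gas phase, in electronic energy, above the separated molecules. The next single point brings a 14.8 kcal/mol barrier at B3LYP/6-31G(d)//B3LYP-D3(BJ)/def2-SVP in the gas phase, in electronic energy, above the separated molecules. The remaining single point yields a 6.7 kcal/mol barrier at B3LYP-D3(BJ)/6-31G(d)//B3LYP-D3(BJ)/def2-SVP in the gas phase, in electronic energy, above the separated molecules.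

Now the reaction energies, in the same order of levels. We begin with a -4.6 kcal/mol reaction energy at B3LYP-D3(BJ)/def2-SVP in the gas phase, in electronic energy, between the separate, relaxed molecules of the two sides. Next on the board comes a 0.6 kcal/mol reaction energy at B3LYP/6-31G(d)//B3LYP-D3(BJ)/def2-SVP in the gas phase, in electronic energy, between the separate, relaxed molecules of the two sides. The remaining entry is a -6.9 kcal/mol reaction energy at B3LYP-D3(BJ)/6-31G(d)//B3LYP-D3(BJ)/def2-SVP in the gas phase, in electronic energy, between the separate, relaxed molecules of the two sides.

Back to the barrier, where each of the two single points now goes beside the level of the geometry, in the order we have used so far. For the first of them, going from B3LYP-D3(BJ)/def2-SVP to B3LYP/6-31G(d)//B3LYP-D3(BJ)/def2-SVP, in electronic energy in the gas phase, raises the barrier, counted from the separated molecules, by 6.4 kcal/mol. For the second, going from B3LYP-D3(BJ)/def2-SVP to B3LYP-D3(BJ)/6-31G(d)//B3LYP-D3(BJ)/def2-SVP, in electronic energy in the gas phase, lowers the barrier, counted from the separated molecules, by 1.7 kcal/mol.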